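Which groups sit at the reacting atoms? In `[BH3-:7][NH3+:3]`, B7 and N3 are joined directly; B7 carries three hydrogens, H7 among them, and a formal negative charge, while N3 carries three hydrogens, H3 among them, and a formal positive charge. In `CC(C)[N:2]=[C:8](C)C`, C8 bears two methyl groups and is double-bonded to N2, and N2 bears an isopropyl group.

`[BH3-:7][NH3+:3].CC(C)[N:2]=[C:8](C)C>>[BH2:7][NH2:3].CC(C)[NH:2][CH:8](C)C`

As drawn, from left to right, this step is a transfer of two hydrogens from an amine borane to an imine.

Which bonds change? H3-N3 and B7-H7 break, H3-N2 and H7-C8 form, and C8-N2 drops to a single bond.

What is new in the products? In `CC(C)[NH:2][CH:8](C)C`, N2 now bears the former H3 and C8 now bears the former H7. `[BH2:7][NH2:3]` has two hydrogens on B7, two on N3, and carries no formal charges.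

B3LYP-D3(BJ)/def2-SVP, gas phase, for energies, geometries and harmonic frequencies alike; in this class two molecules meet at the saddle point, and both barriers count from the separated molecules. The energy that vibrations keep at absolute zero, the zero-point energy, differs between starting point and saddle point: that difference is added to the electronic barrier. This step's barrier is 4.6 kcal/mol in electronic energy and 3.3 kcal/mol with zero-point energy: a correction of -1.3 kcal/mol. 78 steps counted for the class: a median correction of -1.3 kcal/mol, four in five between -1.9 kcal/mol and -0.8 kcal/mol; this step's correction lies inside that range. On a further step of the class take 1.3 kcal/mol off the electronic barrier and keep a margin of 0.6 kcal/mol: that held in at least four of five counted steps. Here: 3.3 kcal/mol with the median correction, 3.3 kcal/mol by the calculation: 0.0 kcal/mol apart, inside the margin. B3LYP-D3(BJ)/def2-SVP puts this step's electronic barrier too low: on the same geometries ωB97M-V/def2-TZVP gives 11.8 kcal/mol.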